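Put this step on the board and read it with me: `Cl[C:9]#[N+:4][N-:6]c1ccccc1.FC(F)(F)OC[C:7]#[CH:5]>>FC(F)(F)OC[c:7]1[c:9](Cl)[n:4][n:6](-c2ccccc2)[cH:5]1`.

What would you notice? The forecaster thought that the chlorine on C9 would make this carbon the more reactive end of its molecule. It reasoned that the phenyl group on N6 would dampen the nitrogen.

Now read the drawing yourself. C9-C7 forms and N6-C5 forms, so a ring of five atoms closes, with N4 in it between C9 and N6. The drawing joins C9 to the internal carbon C7, which carries the methylene group and the trifluoromethoxy group beyond it. N6 goes to the terminal carbon C5, which keeps its hydrogen. In the product you still find the chlorine on C9 and the phenyl group on N6.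

The forecaster judged that this orientation would cost some extra barrier, but that the chlorine would keep the molecule reactive. It expected the bond from C9 to be further along than the bond from N6, so C9-C7 should be the shorter of the two at the transition state and N6-C5 the longer. The forecaster reasoned that closing the ring would release a great deal of energy, so the transition state should look like the reactants and count as early.

Hold on to those thoughts while we name things properly. As drawn, from left to right, this step is a 1,3-dipolar cycloaddition of a nitrile imine to an alkyne. Partner A is `Cl[C:9]#[N+:4][N-:6]c1ccccc1`, which bears N4, N6 and C9, and partner B is `[CH:5]#[C:7]COC(F)(F)F`, which bears C5 and C7.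

Now you can open the calculation. One thing to fix before any energy: unless the sentence names something else, read every energy as electronic energy at ωB97M-V/def2-TZVP on geometries from B3LYP-D3(BJ)/def2-SVP in the gas phase and every barrier as measured from the complex of the two partners. What does the whole step deliver? Across it the calculation finds a reaction energy of -113.3 kcal/mol between the minima at the two ends of the path, in electronic energy at ωB97M-V/def2-TZVP//B3LYP-D3(BJ)/def2-SVP in the gas phase.

How high is the climb to the saddle point? On the geometries optimised at B3LYP-D3(BJ)/def2-SVP, the saddle point's and those of the minima on both sides, the barrier in electronic energy above the complex of the two partners in the gas phase comes to 8.1 kcal/mol at B3LYP-D3(BJ)/def2-SVP, 9.3 kcal/mol at M06-2X/6-31G(d), 10.3 kcal/mol at M06-2X/def2-TZVP, 10.3 kcal/mol at ωB97X-D/def2-SVP and 9.6 kcal/mol at ωB97M-V/def2-TZVP. The blind forecast of 14.0 kcal/mol for the barrier in electronic energy above the complex of the two partners at ωB97M-V/def2-TZVP//B3LYP-D3(BJ)/def2-SVP in the gas phase lies 4.4 kcal/mol over the calculated value.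

What does reaching that geometry ask of each molecule? Look at the bill: the electronic distortion energy of partner B at B3LYP-D3(BJ)/def2-SVP in the gas phase, 3.5 kcal/mol, is smaller than that of partner A, 7.1 kcal/mol. Set against it stands an electronic interaction energy of -10.9 kcal/mol between the two distorted partners at the transition state at B3LYP-D3(BJ)/def2-SVP in the gas phase.

And the frontier orbitals? For partner A you have the HOMO of partner A at -6.1 eV at B3LYP-D3(BJ)/def2-SVP and the LUMO of partner A at -2.4 eV at B3LYP-D3(BJ)/def2-SVP. For partner B you have the HOMO of partner B at -8.0 eV at B3LYP-D3(BJ)/def2-SVP and the LUMO of partner B at 0.0 eV at B3LYP-D3(BJ)/def2-SVP. Pair them up crosswise: the gap from the HOMO of partner B to the LUMO of partner A at B3LYP-D3(BJ)/def2-SVP, 5.6 eV, is smaller than the gap from the HOMO of partner A to the LUMO of partner B at B3LYP-D3(BJ)/def2-SVP, 6.1 eV.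

Now the geometry of the saddle point, bond by bond. Start with the carbon pair, where the optimised structure has C9-C7 measuring 2.40 Å at the transition state. The forecast of 2.25 Å for C9-C7 is 0.15 Å shorter than the calculated value and counts as a hit.

Next comes the nitrogen end, with N6-C5 measuring 2.45 Å. The forecast of 2.45 Å for N6-C5 is exactly the calculated value and counts as a hit.

For comparison, the finished ring has C9-C7 measuring 1.42 Å at the product end of the path and N6-C5 measuring 1.36 Å.

Lengths are one view; the electrons give you another, and here is the convention for them: charges are IAO charges and bond orders are Wiberg bond orders in the IAO basis, at B3LYP-D3(BJ)/def2-SVP. Take the new bonds at the saddle point: the bond order of C9-C7 at the transition state, 0.18, and that of N6-C5, 0.16, are about the same. What about the bonds already there? The same structure shows an N4-N6 bond order of 1.45 at the transition state, a C9-N4 bond order of 1.99 and a C7-C5 bond order of 2.66.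

Now put progress on the board, one new bond at a time: C9-C7 stands at 14% of its change in bond order, and N6-C5 stands at 13% of its change in bond order. C9-C7 and N6-C5 are about equally far along at the transition state, with a synchronicity of 0.95 at the transition state. Along the path the bonds change in one stage.

Where, then, does the saddle point stand on the path? The two forming bonds have made 13% of their change in bond order on average at the transition state. The blind forecast that the transition state would be early holds: the saddle point is early.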